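`C[C:4]1=[CH:6][C:2](=O)[C@@:7]1(C)Br`

The bonds at stake are C2-C7, C2-C6, C4-C7 and C6-C4, all labelled in `C[C:4]1=[CH:6][C:2](=O)[C@@:7]1(C)Br>>C/[C:4]([CH:6]=[C:2]=O)=[C:7](/C)Br`. The step drawn here, read from left to right, is an electrocyclic ring opening of a cyclobutenone to a vinylketene.

The reactant `C[C:4]1=[CH:6][C:2](=O)[C@@:7]1(C)Br` is a ring of four carbons: going round it one meets C2, C6, C4 and C7, and C7 closes back onto C2. C2 is the ketone carbon, double-bonded to oxygen and single-bonded to both C6 and C7. C6 carries one hydrogen and is tied to C4 by the ring's double bond. C4 carries a methyl group. C7 is the one ring carbon with four single bonds: it holds a methyl group and a bromine besides its two ring neighbours, and it is a stereocentre as drawn.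

Four bonds change in this step, and no two atoms that were apart become joined. C2-C7 breaks, and the ring is open. C2-C6 rises to a double bond. C4-C7 rises to a double bond. C6-C4 drops to a single bond.

The product `C/[C:7](Br)=[C:4](/C)[CH:6]=[C:2]=O` is an open chain with a ketene end: C2 now bears two double bonds, one to C6 and one to oxygen. C7 is now an alkene carbon, with its methyl group and bromine still on it, and C4 at the other end of that double bond still holds its methyl group. As drawn, the two methyl groups lie on opposite sides of that double bond.

Both barriers are electronic energies in the gas phase, counted from the reactant at its lowest located minimum, on geometries from B3LYP-D3(BJ)/def2-SVP. 27.5 kcal/mol at B3LYP-D3(BJ)/def2-SVP, 26.1 kcal/mol at B3LYP-D3(BJ)/def2-TZVP: this step's barrier moves by -1.4 kcal/mol between the two. That move has a median of -1.3 kcal/mol in its class (578 steps computed alike) and runs from -2.1 kcal/mol to -0.7 kcal/mol in eight of ten: this step lies inside that span. In eight of ten or more of these steps the class's median, added to the barrier at B3LYP-D3(BJ)/def2-SVP, gave the barrier at B3LYP-D3(BJ)/def2-TZVP to within 0.8 kcal/mol: on a next step of the class computed alike allow for that much. For this step too the sum came within the allowance: 26.2 kcal/mol, 0.1 kcal/mol from its barrier at B3LYP-D3(BJ)/def2-TZVP.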